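A: The bonds to make and break stand in `Clc1ccc([C:6]#[N+:2][CH-:1][C:10]2=[C:4]([CH3:5])CCC2)cc1>>Clc1ccc(/[CH:6]=[N:2]/[CH:1]=[C:10]2/CCC[C:4]2=[CH2:5])cc1`: H5-C6 forms and H5-C5 breaks. The step drawn here, read from left to right, is a [1,6] shift of hydrogen from a methyl group, cis to the dipole on the far carbon of the vinyl group, to the nitrile carbon of a C-vinyl nitrile ylide, giving a 2-azatriene.

B: What else changes in the drawing?

A: C5-C4 rises to a double bond, C10-C1 rises to a double bond, C4-C10 drops to a single bond, and C6-N2 drops from a triple to a double bond. C1 bears the formal negative charge and N2 the formal positive charge, and neither formal charge remains in the drawn product.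

B: What sits on the reacting atoms?

A: C5 is a methyl carbon on C4, and C4 belongs to the ring. C1 bears one hydrogen. C6 bears an aryl ring with chlorine para to it. The ring carrying the methyl group has five atoms, all of them carbon.

B: H5 travels from C5 to C6, across the chain of C4, C10, C1 and N2. How long are its two bonds at the saddle point?

A: The optimised structure has a single imaginary frequency of 1184i cm-1, with H5-C6 at 1.42 Å and H5-C5 at 1.31 Å at the transition state. The two ends of the path have H5-C5 measuring 1.10 Å at the reactant end of the path and H5-C6 measuring 1.11 Å at the product end of the path. For what comes next, the bond orders are of Wiberg's kind, in the IAO basis and the charges are IAO charges, at B3LYP-D3(BJ)/def2-SVP.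

B: On that measure, how far has each of the two bonds to H5 come?

A: H5-C6 has made 43% of its change in bond order at the transition state, and H5-C5 has made 45% of its change in bond order. H5-C5 and H5-C6 are about equally far along at the transition state.

B: And the carbon chain between them?

A: The transition state has C5-C4 with a bond order of 1.25 at the transition state, C10-C1 with a bond order of 1.27 and C4-C10 with a bond order of 1.49. Next to them stands C1-N2 with a bond order of 1.44.

B: Where between reactant and product does this structure lie, and how many stages does the path have?

A: The saddle point is central, and the path has a single stage. The step has a synchronicity of 0.98 at the transition state.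

B: Does H5 carry charge across the chain?

A: The calculation places a charge of 0.13 e on H5 at the reactant end of the path and a charge of 0.13 e on H5 at the transition state. The receiving carbon has a charge of -0.07 e on C6 at the reactant end of the path and a charge of 0.00 e on C6 at the transition state.

B: How high is the barrier?

A: What follows is electronic energy at ωB97M-V/def2-TZVP on geometries from B3LYP-D3(BJ)/def2-SVP in the gas phase, with each barrier counted from the reactant at its lowest located minimum, wherever nothing else is named. The calculation gives a barrier that comes to 18.0 kcal/mol above the reactant at its lowest located minimum, in electronic energy at ωB97M-V/def2-TZVP//B3LYP-D3(BJ)/def2-SVP in the gas phase.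

B: And with a continuum model around the molecule?

A: The barrier, counted from the reactant at its lowest located minimum, rises by 1.8 kcal/mol on the way from the gas phase into the SMD (solvation model based on density) continuum model of acetonitrile, at B3LYP-D3(BJ)/def2-SVP, in electronic energy.

B: Where does the step end?

A: It ends with a -24.8 kcal/mol reaction energy between the reactant and the product, each at its lowest located minimum, in electronic energy at ωB97M-V/def2-TZVP//B3LYP-D3(BJ)/def2-SVP in the gas phase.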